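The forecaster thought at once of the four-membered ring in the starting structure. The step as drawn is `N#C[C@@H:6]1[C:3](=O)[CH:5]=[C:9]1C(=O)C(F)(F)F>>N#C/[CH:6]=[C:9](/C(=O)C(F)(F)F)[CH:5]=[C:3]=O`. The step drawn here, read from left to right, is an electrocyclic ring opening of a cyclobutenone to a vinylketene.

Reading the labels, the ring on the left runs from C3 to C5, on to C9, on to C6 and back to C3. C3 bears the ketone oxygen. C6 bears the cyano group and a hydrogen, C5 bears a hydrogen, and C9 bears the trifluoroacetyl group. C5 and C9 share the ring double bond. On the right the ring has opened: C3-C6 breaks, C9-C6 rises to a double bond, C5-C9 drops to a single bond, and C3-C5 rises to a double bond. That leaves C3 as the middle carbon of a ketene, still holding its oxygen.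

The forecaster reasoned that the cyano group on C6 should help as C6 goes from a tetrahedral to a trigonal center. It thought that the ketone oxygen should make C3 a good partner for the ketene. The trifluoroacetyl group on C9 was thought to raise the cost of the electron shift slightly. The forecaster reasoned that the conjugation of this group with the new diene would keep that cost from mattering much. The forecaster concluded that the barrier should sit somewhat below that of the unsubstituted cyclobutenone. The forecaster judged the stretch of C3-C6 from other openings of this kind. The forecaster pictured the pyramidal shape at C6 and the bend of the ketene as only partly developed at the saddle point. The forecaster concluded that the transition state would be central on the path.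

Now to the computed path. Energies are given in free energy (low modes after Grimme, 1 atm) at ωB97X-D/def2-SVP//B3LYP-D3(BJ)/def2-SVP in the gas phase, unless something else is named, and a barrier is counted from the minimum at the reactant end of the path. The path runs in one stage, through a saddle point with a single imaginary frequency of 566i cm-1. The whole step comes out with a reaction energy of -7.4 kcal/mol in free energy (low modes after Grimme, 1 atm) between the minima at the two ends of the path at ωB97X-D/def2-SVP//B3LYP-D3(BJ)/def2-SVP in the gas phase. For the climb to the saddle point, with the saddle point and the minima on both sides kept as optimised at B3LYP-D3(BJ)/def2-SVP, the barrier in free energy (low modes after Grimme, 1 atm) above the minimum at the reactant end of the path in the gas phase comes to 20.1 kcal/mol at B3LYP-D3(BJ)/def2-SVP, 20.0 kcal/mol at B3LYP-D3(BJ)/6-31G(d), 22.9 kcal/mol at PBE0-D3(BJ)/def2-SVP, 24.0 kcal/mol at ωB97X-D/def2-TZVP and 25.6 kcal/mol at ωB97X-D/def2-SVP. The blind forecast of 27.0 kcal/mol for the barrier in free energy (low modes after Grimme, 1 atm) above the minimum at the reactant end of the path at ωB97X-D/def2-SVP//B3LYP-D3(BJ)/def2-SVP in the gas phase was 1.4 kcal/mol too high, which counts as a hit.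

Next comes the bond that breaks. The ring holds C3-C6 measuring 1.59 Å at the reactant end of the path. The saddle point has C3-C6 measuring 2.13 Å at the transition state, and the forecast of 2.10 Å for C3-C6 was 0.03 Å too short, which counts as a hit.

The two ends of that bond come next, and the electrons around them. The charges are IAO charges and the bond orders are of Wiberg's kind, in the IAO basis, at B3LYP-D3(BJ)/def2-SVP. C3 carries 0.39 e on C3 at the reactant end of the path and 0.43 e on C3 at the transition state. C6 carries -0.19 e on C6 at the reactant end of the path and -0.25 e on C6 at the transition state.

What remains is how far each bond has come at the saddle point. The calculation shows C3-C6 with a bond order of 0.40. Beside it stand C3-C5 with a bond order of 1.25, C9-C6 with a bond order of 1.19 and C5-C9 with a bond order of 1.49. C3-C6 stands at 58% of its change in bond order. The blind forecast that the transition state would be central holds: the saddle point is central.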